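The azide group stands on a pyridine ring, on the carbon right next to the ring nitrogen, and the carbon on the other side of it carries a para-chlorophenyl group. With the atoms labelled, the step is drawn as `Clc1ccc(-c2ccc[n:8][c:3]2[N:1]=[N+:5]=[N-:6])cc1>>Clc1ccc(-c2ccc[n:8]3[n:6][n:5][n:1][c:3]23)cc1`.

Start with the left-hand structure. N1 joins the azide group to C3, and C3 is bonded directly to the ring nitrogen N8. From N1 the azide chain runs on to N5 and ends at N6, with a formal plus charge on N5 and a formal minus charge on N6. N8 carries no substituent, just its two ring bonds. So the free end of the chain and the ring nitrogen are the two atoms to look at.

Now the right-hand structure. N6 and N8 are bonded to each other, and N8-N6 is the one new bond. No bond breaks as drawn, and no atom leaves or arrives, so starting azide and product are isomers. C3 keeps its bonds to N1 and N8 in both structures, and both of those bonds become part of the new ring. The closure gives a five-membered ring of four nitrogens and one carbon, fused to the pyridine ring. The formal charges of the azide group are gone in the product as drawn.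

For anyone planning to use this azide, the question is how high the barrier to that ring closure stands.

No structure was relaxed in a solvent: each number there rests on single points at the gas-phase geometries and is set against the gas phase; energies are electronic, at B3LYP-D3(BJ)/def2-SVP, the barrier counted from the minimum at the reactant end of the path; 0.5 kcal/mol or less counts as about the same.

The calculation gives this ring closure a barrier of 19.4 kcal/mol in the gas phase.

For acetonitrile, the conductor-like model lowers the barrier by 0.8 kcal/mol; SMD lowers it by 1.5 kcal/mol.

The para-chlorophenyl group stands on the same ring carbon in both drawn structures.

For toluene, the conductor-like model lowers the barrier by 0.3 kcal/mol; SMD lowers it by 1.0 kcal/mol: the first counts as about the same as in the gas phase.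

In the conductor-like model the barrier comes out about the same in acetonitrile and in toluene: 0.5 kcal/mol apart.

Charges are IAO charges.

The labelled atoms are the ring nitrogen N8, the ring carbon C3 that carries the azide group, and the three azide nitrogens N1, N5 and N6; at them N8-N6 forms, C3-N1 gains double-bond character and the order of N5-N6 goes down.

At the transition state the labelled atoms bear 0.33 e less charge, signs aside, than at the reactant end of the path.

Of every 100 steps computed alike whose labelled atoms bear over 0.10 e less charge, signs aside, at the transition state, acetonitrile in the conductor-like model lowers the barrier in 30, leaves it about the same in 35 and raises it in 35: this step is one of the 30 with the lower barrier; in SMD acetonitrile lowers this step's barrier.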